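Right, the reactant end first, where every bond still stands as drawn. The step to work through is `C1CCC[C:5]([CH3:6])([N+:9](=[O:1])[O-:8])CC1>>C1CCC[C:5](=[CH2:6])CC1.[N:9](=[O:1])[OH:8]`. As drawn, from left to right, this step is a five-centre loss of nitrous acid from a nitroalkane.

I read the left side atom by atom. C5 is a ring carbon in a seven-membered ring. It carries two groups besides its ring neighbours: the methyl carbon C6 and the nitro nitrogen N9. H6 is one of the three hydrogens on C6. N9 holds O1 by a double bond and O8 by a single bond. N9 bears a positive formal charge and O8 a negative one.

Now the right side. The ring stays as it is, with seven atoms. C5 and C6 are doubly bonded in `[CH2:6]=[C:5]1CCCCCC1`, and N9, O1, O8 and H6 leave as `O=NO`.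

So I can name the drawn changes. H6-C6 breaks. C5-N9 breaks. H6-O8 forms. C6-C5 rises to a double bond. H6 passes from C6 to O8.

Those are the structures. What they leave open is how the path runs, and I will take it point by point. The bond orders are of Wiberg's kind, in the IAO basis. Unless the sentence names something else, read every energy as electronic energy at B3LYP-D3(BJ)/def2-SVP in the gas phase and every barrier as measured from the minimum at the reactant end of the path.

I fix on the three drawn bonds: H6-O8, H6-C6 and C5-N9. In the calculation, 50% of the way along the stretch of the path in which the bonds change, the electronic energy at B3LYP-D3(BJ)/def2-SVP in the gas phase lies 27.3 kcal/mol above the minimum at the reactant end of the path; H6-O8 measures 1.84 Å (bond order 0.07), H6-C6 measures 1.11 Å (0.86), C5-N9 measures 2.14 Å (0.46).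

Next I take the hydrogen, H6, with its two partners C6 and O8. Do H6-C6 and H6-O8 change together, or one after the other? Along the path H6-C6 and H6-O8 change together.

I go on along the path. Where does the transition state lie? The transition state is reached at 82% of the stretch of the path in which the bonds change. How high does the saddle point stand? The climb, as computed, comes out as a barrier of 41.3 kcal/mol above the minimum at the reactant end of the path, in electronic energy at B3LYP-D3(BJ)/def2-SVP in the gas phase, beside a barrier of 44.0 kcal/mol above the minimum at the reactant end of the path, in electronic energy at ωB97M-V/def2-TZVP//B3LYP-D3(BJ)/def2-SVP in the gas phase. How far have the bond changes come there? Judged by how far the bond changes have come at the transition state, 62% on average (under 40% early, over 60% late), the transition state is late; the per cent of the stretch says where it lies on the way, which is another measure.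

Then I go back to the same three bonds, H6-O8, H6-C6 and C5-N9. On the computed path, 100% of the way along the stretch of the path in which the bonds change, the electronic energy at B3LYP-D3(BJ)/def2-SVP in the gas phase lies 30.8 kcal/mol above the minimum at the reactant end of the path; H6-O8 measures 1.00 Å (bond order 0.74), H6-C6 measures 1.80 Å (0.09), C5-N9 measures 2.43 Å (0.04). The path goes on beyond the point at 100% of that stretch: the energy there is still 11.3 kcal/mol above the minimum at the product end of the path. The calculation gives a reaction energy of 19.5 kcal/mol between the minima at the two ends of the path, in electronic energy at B3LYP-D3(BJ)/def2-SVP in the gas phase.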